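`C[C:9]([CH3:1])=[CH:6][CH-:5][N+:7]#[C:8]C#N`

C1 is a methyl carbon on C9, and C9 carries a second methyl group and a double bond to C6. C6 is joined to C5, which bears the formal negative charge, and C5 is bonded to N7, the formally positive nitrogen. N7 is triply bonded to C8, and C8 carries a cyano group. Counted along the chain, C1, C9, C6, C5, N7 and C8 make six atoms, with the methyl hydrogen H1 at one end and the cyano-bearing carbon at the other. The step is drawn as `C[C:9]([CH3:1])=[CH:6][CH-:5][N+:7]#[C:8]C#N>>C[C:9](=[CH2:1])/[CH:6]=[CH:5]\[N:7]=[CH:8]\C#N`. The step drawn here, read from left to right, is a [1,6] shift of hydrogen from a methyl group, cis to the dipole on the far carbon of the vinyl group, to the nitrile carbon of a C-vinyl nitrile ylide, giving a 2-azatriene. In the product as drawn, C8 carries the former H1 beside the cyano group, C1 has become a methylene end on C9, and no formal charges remain. H1-C8 forms and H1-C1 breaks. In the same step C1-C9 rises to a double bond, C9-C6 drops to a single bond, C6-C5 rises to a double bond and N7-C8 drops from a triple to a double bond.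

The drawing settles only the connectivity; the energies and the extent of bond change have to come from the calculation. In what follows, energies are given in electronic energy at B3LYP-D3(BJ)/def2-SVP in the gas phase and a barrier is counted from the minimum at the reactant end of the path, unless something else is named. For the changing bonds, the bond orders are of Wiberg's kind, in the IAO basis. The atoms to watch on the path are H1, C1 and C8, and at 1% of the stretch of the path in which the bonds change, the electronic energy at B3LYP-D3(BJ)/def2-SVP in the gas phase is 5.5 kcal/mol above the minimum at the reactant end of the path, with H1-C8 at 2.05 Å (bond order 0.05), H1-C1 at 1.11 Å (0.89).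

How high is the barrier for moving H1 from C1 to C8? The calculation gives a barrier that comes to 13.2 kcal/mol in electronic energy above the minimum at the reactant end of the path at B3LYP-D3(BJ)/def2-SVP in the gas phase. Beside it stands a barrier that comes to 16.0 kcal/mol in electronic energy above the minimum at the reactant end of the path at ωB97M-V/def2-TZVP//B3LYP-D3(BJ)/def2-SVP in the gas phase.

Where does the transition state lie along the path? 56% of the stretch of the path in which the bonds change lies before the transition state. What lengths and bond orders do H1-C8 and H1-C1 have at that place? At 56% of the stretch of the path in which the bonds change, the electronic energy at B3LYP-D3(BJ)/def2-SVP in the gas phase is 13.2 kcal/mol above the minimum at the reactant end of the path, with H1-C8 at 1.40 Å (bond order 0.40), H1-C1 at 1.31 Å (0.51). How far, in bond order, have the two bonds to H1 changed at the transition state? At the transition state the two forming and breaking bonds stand, on average, at 45% of their change in bond order; under 40% counts as early and over 60% as late, so it is central; the per cent of the stretch measures something else, the place on the way.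

Once more the atoms to watch are H1, C1 and C8, and at 100% of the stretch of the path in which the bonds change, the electronic energy at B3LYP-D3(BJ)/def2-SVP in the gas phase is 1.1 kcal/mol below the minimum at the reactant end of the path, with H1-C8 at 1.10 Å (bond order 0.85), H1-C1 at 1.98 Å (0.04). The path goes on beyond the point at 100% of that stretch: the energy there is still 11.5 kcal/mol above the minimum at the product end of the path. The step has a reaction energy of -12.6 kcal/mol in electronic energy between the minima at the two ends of the path at B3LYP-D3(BJ)/def2-SVP in the gas phase.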